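`c1coc([C@@:7]23[CH:8]=[CH:5][C@@H:1]([CH:9]=[CH:6]2)[CH2:3][CH2:11]3)c1>>c1coc(-[c:7]2[cH:8][cH:5][cH:1][cH:9][cH:6]2)c1.[CH2:3]=[CH2:11]`

`N#Cc1ccc([C@@:7]23[CH:8]=[CH:5][C@@H:1]([CH:9]=[CH:6]2)[CH2:3][CH2:11]3)cc1>>N#Cc1ccc(-[c:7]2[cH:8][cH:5][cH:1][cH:9][cH:6]2)cc1.[CH2:3]=[CH2:11]`

Each of the two reactions drawn here, read from left to right, is a retro-Diels-Alder loss of an alkene from a bicyclooctadiene to an arene.

The bicyclic core and every reacting atom are the same in the 2-furyl member and the 4-cyanophenyl member. Each molecule is a bicyclooctadiene with bridgehead carbons C7 and C1. Three bridges join these two atoms: the alkene unit of C8 and C5, the alkene unit of C6 and C9, and the saturated unit of the methylene carbons C11 and C3. C1 carries a hydrogen, and C7 carries the group that varies.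

In both members two bonds break, C7-C11 and C1-C3, and none is drawn as forming. C3-C11 rises to a double bond, and these two carbons leave as ethene. The carbons C7, C8, C5, C1, C9 and C6 remain bonded in their six-membered ring, which ends as a benzene ring.

The one group that is changed stands on C7. In the 2-furyl member it is a furan ring, bonded through the carbon next to its oxygen. In the 4-cyanophenyl member it is a benzene ring with a cyano group on the ring carbon opposite the point of attachment. C7-C11 is one of the two breaking bonds, so the group stands directly on a reacting atom, while the furan oxygen and the cyano group lie further off. It stays on C7 in the arene product, which is a benzene ring bearing the 2-furyl group in one member and the 4-cyanophenyl group in the other.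

The two barriers have the same kind of zero: the reactant at its lowest located minimum; two barriers that lie 1.0 kcal/mol or less apart count as too close to call; electronic energy and the gas phase apply to every barrier here; each structure is the one optimised at B3LYP-D3(BJ)/def2-SVP, whatever the level of its energy.

At B3LYP/def2-SVP, the 2-furyl member has a barrier of 25.6 kcal/mol and the 4-cyanophenyl member one of 27.2 kcal/mol, a gap of 1.6 kcal/mol with the 2-furyl member as the lower.

The 2-furyl member's barrier stands at 24.7 kcal/mol and the 4-cyanophenyl member's at 26.4 kcal/mol at B3LYP-D3(BJ)/def2-SVP; the gap is 1.7 kcal/mol, and the lower barrier is the 2-furyl member's.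

Between B3LYP/def2-SVP and B3LYP-D3(BJ)/def2-SVP the two barriers move by -0.9 kcal/mol (the 2-furyl member) and -0.8 kcal/mol (the 4-cyanophenyl member); the gap, the 4-cyanophenyl member's barrier less the 2-furyl member's, goes from +1.6 kcal/mol to +1.7 kcal/mol: a move of 0.1 kcal/mol.

Over 86 counted pairs, made of 83 reactions of this class, barriers move by 1.1 kcal/mol in the median, gaps by 0.1 kcal/mol, each taken without its sign; in eight of ten pairs the gap moves by 0.3 kcal/mol at most; where the gap is called at B3LYP/def2-SVP, in 36 pairs, the order holds at B3LYP-D3(BJ)/def2-SVP in 35, turns in none and is too close to call in 1; the count takes in this pair too.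

With a further pair of the class in view, take the gap at B3LYP/def2-SVP as the estimate of the gap at B3LYP-D3(BJ)/def2-SVP, usually to within 0.3 kcal/mol; a single barrier is another matter: its median move, 1.1 kcal/mol, is at least twice the gap's, 0.1 kcal/mol; how true either level is lies outside these numbers.

This pair's gap moves by 0.1 kcal/mol, within the allowance of 0.3 kcal/mol; the 2-furyl member has the lower barrier at B3LYP/def2-SVP and at B3LYP-D3(BJ)/def2-SVP alike: the order holds.

How often such an estimate holds was counted on some computed cases of the class; for further cases it may hold less often.

The barriers are better taken from ωB97M-V/def2-TZVP, which on the same geometries gives 32.6 kcal/mol for the 2-furyl member and 34.0 kcal/mol for the 4-cyanophenyl member.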